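Start with what sits on and next to the reacting atoms, and read it straight from the drawing: `N#C[C:9]1=[C:5](C#N)[C@H:11]2[CH2:10][CH2:4][C@@H:3]1[CH:1]=[C:6]2c1ccccn1>>N#C[c:9]1[c:5](C#N)[cH:11][c:6](-c2ccccn2)[cH:1][cH:3]1.[CH2:10]=[CH2:4]`. As drawn, from left to right, this step is a retro-Diels-Alder loss of an alkene from a bicyclooctadiene to an arene. Which atoms carry the bonds that break? You have C3 and C11, the two bridgehead carbons of the reactant, each with one hydrogen, and three bridges run between them. One bridge is C4 and C10, two methylene carbons. The second is C9 and C5, joined by a double bond, with a cyano group on each of them. The third is C1 and C6, also joined by a double bond: C1 carries a hydrogen, and C6 carries a pyridine ring, attached through the carbon next to the ring nitrogen. Look at the neighbours of C11 and you find C5 with its cyano group and C6 with its pyridine ring; at C3 you find C9 with its cyano group and C1 with its hydrogen. What changes? C11-C10 breaks and C3-C4 breaks, and the two methylene carbons leave as ethene, in which C4-C10 rises to a double bond. And the other product? The carbons C3, C9, C5, C11, C6 and C1 make up a six-membered ring, and in the product that ring is a benzene ring. C11-C5, C11-C6, C9-C3 and C3-C1, drawn single in the reactant, gain double-bond character. C5-C9 and C1-C6, drawn double in the reactant, are bonds of the benzene ring in the product. Each barrier stands above the reactant at its lowest located minimum; the barriers told here are electronic energies, all at B3LYP-D3(BJ)/def2-SVP; the geometries are those optimised in the gas phase, and a solvent model enters by single-point energies on them. For this step a barrier of 30.6 kcal/mol in the gas phase stands beside one of 29.7 kcal/mol in a conductor-like polarizable continuum model of acetonitrile: the change of medium shifts the barrier by -0.9 kcal/mol. With 158 steps of this class counted, the median shift of the barrier is -0.7 kcal/mol; eight of ten lie between -1.2 kcal/mol and -0.1 kcal/mol; this step is one of the counted; it lies within that span. With a further step of the class in view, to get the barrier in the conductor-like model of acetonitrile, take 0.7 kcal/mol off the one in the gas phase; the margin that goes with the estimate is 0.6 kcal/mol (so far does the span reach from its median); that margin is on the change of medium alone; more than half of the median shift is margin here (0.6 kcal/mol of 0.7 kcal/mol): the direction carries to a further step, the size much less so. For the step at hand, 30.6 kcal/mol less 0.7 kcal/mol gives 29.9 kcal/mol; computed in the conductor-like model of acetonitrile, the barrier is 29.7 kcal/mol; the gap, 0.2 kcal/mol, lies inside the margin; with nothing taken off the gap would be 0.9 kcal/mol.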